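`C[c:1]1[n:6][n:9][n:5](-c2cccc(-c3ccc(F)cc3)c2)[n:3]1`

Note to self, for when I come back to this step. Start with the substituents. C1 carries a methyl group and sits between N3 and N6 in the ring. N5 carries the aryl group, a benzene ring with a second, fluorine-bearing benzene ring at its meta position, and has N3 and N9 as its ring neighbours. The ring itself has five atoms, one carbon and four nitrogens. The reaction as drawn: `C[c:1]1[n:6][n:9][n:5](-c2cccc(-c3ccc(F)cc3)c2)[n:3]1>>C[C:1]#[N+:3][N-:5]c1cccc(-c2ccc(F)cc2)c1.[N:6]#[N:9]`. As drawn, from left to right, this step is a loss of dinitrogen from a 2,5-disubstituted tetrazole to a nitrile imine.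

Reading the two sides, two bonds break: C1-N6 and N5-N9. N6 and N9 depart as dinitrogen. On the product side C1 holds its methyl group and is triple-bonded to N3; N3 has a positive formal charge, N5 has a negative one, and the aryl group stays on N5.

The saddle point and the minima on both sides were optimised at B3LYP-D3(BJ)/def2-SVP, in the gas phase, and every other level in these notes is a single point on those geometries. Open questions: how high is the barrier at the geometry's own level, what is the reaction energy there, and what does each other level give for the two? Convention for these notes: barriers are counted from the reactant at its lowest located minimum; unless something else is named they are given in electronic energy, in the gas phase, at B3LYP-D3(BJ)/def2-SVP.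

The geometry's own level gives the step a barrier in electronic energy above the reactant at its lowest located minimum at B3LYP-D3(BJ)/def2-SVP in the gas phase that comes to 39.1 kcal/mol. The step as a whole carries a 21.6 kcal/mol reaction energy in electronic energy between the separate, relaxed molecules of the two sides at B3LYP-D3(BJ)/def2-SVP in the gas phase.

Swap only the basis set, on those same geometries, and the step comes out with a barrier in electronic energy above the reactant at its lowest located minimum at B3LYP-D3(BJ)/6-31G(d)//B3LYP-D3(BJ)/def2-SVP in the gas phase that comes to 38.5 kcal/mol. Its entry for the whole step is a 23.3 kcal/mol reaction energy in electronic energy between the separate, relaxed molecules of the two sides at B3LYP-D3(BJ)/6-31G(d)//B3LYP-D3(BJ)/def2-SVP in the gas phase. Going from B3LYP-D3(BJ)/def2-SVP to B3LYP-D3(BJ)/6-31G(d)//B3LYP-D3(BJ)/def2-SVP, in electronic energy in the gas phase, moves the barrier, counted from the reactant at its lowest located minimum, by 0.6 kcal/mol, which counts as about the same.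

Now a second functional on that basis set. The calculation has a barrier in electronic energy above the reactant at its lowest located minimum at M06-2X/6-31G(d)//B3LYP-D3(BJ)/def2-SVP in the gas phase that comes to 47.6 kcal/mol. For the whole step there is a 25.3 kcal/mol reaction energy in electronic energy between the separate, relaxed molecules of the two sides at M06-2X/6-31G(d)//B3LYP-D3(BJ)/def2-SVP in the gas phase. Going from B3LYP-D3(BJ)/def2-SVP to M06-2X/6-31G(d)//B3LYP-D3(BJ)/def2-SVP, in electronic energy in the gas phase, raises the barrier, counted from the reactant at its lowest located minimum, by 8.5 kcal/mol.

A third functional comes in two basis sets, starting with the geometry's own. On the same geometries the step has a barrier in electronic energy above the reactant at its lowest located minimum at ωB97X-D/def2-SVP//B3LYP-D3(BJ)/def2-SVP in the gas phase that comes to 49.7 kcal/mol. Alongside it stands a 28.3 kcal/mol reaction energy in electronic energy between the separate, relaxed molecules of the two sides at ωB97X-D/def2-SVP//B3LYP-D3(BJ)/def2-SVP in the gas phase. Going from B3LYP-D3(BJ)/def2-SVP to ωB97X-D/def2-SVP//B3LYP-D3(BJ)/def2-SVP, in electronic energy in the gas phase, raises the barrier, counted from the reactant at its lowest located minimum, by 10.6 kcal/mol.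

The other basis set of that pair brings a barrier in electronic energy above the reactant at its lowest located minimum at ωB97X-D/def2-TZVP//B3LYP-D3(BJ)/def2-SVP in the gas phase that comes to 46.7 kcal/mol. The whole step then carries a 22.0 kcal/mol reaction energy in electronic energy between the separate, relaxed molecules of the two sides at ωB97X-D/def2-TZVP//B3LYP-D3(BJ)/def2-SVP in the gas phase. Going from B3LYP-D3(BJ)/def2-SVP to ωB97X-D/def2-TZVP//B3LYP-D3(BJ)/def2-SVP, in electronic energy in the gas phase, raises the barrier, counted from the reactant at its lowest located minimum, by 7.6 kcal/mol.

Last in my list, a fourth functional on that same basis set. Here the step has a barrier in electronic energy above the reactant at its lowest located minimum at ωB97M-V/def2-TZVP//B3LYP-D3(BJ)/def2-SVP in the gas phase that comes to 46.6 kcal/mol. Its companion entry is a 22.3 kcal/mol reaction energy in electronic energy between the separate, relaxed molecules of the two sides at ωB97M-V/def2-TZVP//B3LYP-D3(BJ)/def2-SVP in the gas phase. Going from B3LYP-D3(BJ)/def2-SVP to ωB97M-V/def2-TZVP//B3LYP-D3(BJ)/def2-SVP, in electronic energy in the gas phase, raises the barrier, counted from the reactant at its lowest located minimum, by 7.5 kcal/mol.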